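At the reactant end of the path stands `[C-:9]#[N+:5][c:7]1ccccc1Br`, a benzene ring with two neighbouring substituents. One ring carbon bears bromine. The ring carbon next to it, C7, is bonded to N5, and N5 is joined by a triple bond to C9, the terminal atom of the group. As drawn, N5 carries a formal positive charge and C9 a formal negative one. The other end of the path is `[N:5]#[C:9][c:7]1ccccc1Br`. The ring and the bromine are drawn the same there, and the triple bond between the two atoms remains, yet the group is attached the other way round: C7 is bonded to C9, N5 is the terminal atom, and neither carries a formal charge. As drawn, from left to right, this step is a rearrangement of an isocyanide to a nitrile.

Reading the two drawings side by side gives the bonds that change. C7-C9 forms and C7-N5 breaks: two bonds in all, one new and one lost, both at C7. What the drawings leave open is the path between them. How high does the energy stand at the top? Where on the path does the transition state lie? Do the two bonds change together, or one after the other?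

To follow the two bonds, each is described by a length and a bond order; here by bond order is meant the Wiberg bond order in the IAO basis, by charge the IAO charge. For the energies, what follows is electronic energy at B3LYP-D3(BJ)/def2-SVP in the gas phase wherever nothing else is named, with each barrier counted from the minimum at the reactant end of the path. What is there to look at near the start of the stretch? There are two pairs of atoms: C7 and C9, bonded in the nitrile as drawn, and C7 and N5, bonded in the reactant as drawn. In the calculation, at 1% of the stretch of the path in which the bonds change the electronic energy at B3LYP-D3(BJ)/def2-SVP in the gas phase is 19.3 kcal/mol above the minimum at the reactant end of the path, with C7-C9 at 2.28 Å (bond order 0.05), C7-N5 at 1.42 Å (0.98).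

How high is the top of the climb? The place to look at next is the saddle point between the two ends of the path. Reaching it means a 42.3 kcal/mol barrier in electronic energy above the minimum at the reactant end of the path at B3LYP-D3(BJ)/def2-SVP in the gas phase. Beside it stands a 37.2 kcal/mol barrier in electronic energy above the minimum at the reactant end of the path at ωB97M-V/def2-TZVP//B3LYP-D3(BJ)/def2-SVP in the gas phase.

Where on the path does that saddle point lie? By the computed geometries, the transition state lies at 63% of the stretch of the path in which the bonds change. Judged by how far the bond changes have come, the transition state is late.

Do the two bonds change together, or one after the other? Each bond can be asked separately how far along the stretch the midpoint of its change comes. On the calculated path, C7-C9 reaches half of its change at 53% of the stretch of the path in which the bonds change, and C7-N5 reaches half of its change at 57% of that stretch. In how many stages does this happen? Along the path the bonds change in one stage.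

One more place remains to be looked at, near the close of the stretch. The same two pairs of atoms are the ones to read there, C7 with C9 and C7 with N5. In the computed path, at 96% of the stretch of the path in which the bonds change the electronic energy at B3LYP-D3(BJ)/def2-SVP in the gas phase is 23.8 kcal/mol above the minimum at the reactant end of the path, with C7-C9 at 1.49 Å (bond order 0.99), C7-N5 at 2.18 Å (0.06).

The point at 96% of that stretch is not the path's end: its energy stands 43.0 kcal/mol above the minimum at the product end of the path. The step has a -19.2 kcal/mol reaction energy in electronic energy between the minima at the two ends of the path at B3LYP-D3(BJ)/def2-SVP in the gas phase.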